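`C[S:8]C1CC1.CC(C)[C:5](=[O:3])[O:4][OH:6]`

The sulfide carries a methyl group and a cyclopropyl ring on S8, and the sulfur bears no other substituent. In the peracid, C5 holds an isopropyl group, a double bond to O3 and a single bond to O4; O4 is joined to O6, and O6 carries H6. The reaction as drawn is `C[S:8]C1CC1.CC(C)[C:5](=[O:3])[O:4][OH:6]>>C[S@@:8](C1CC1)=[O:6].CC(C)[C:5]([OH:3])=[O:4]`. The step drawn here, read from left to right, is an oxidation of a sulfide or thiophene at sulfur by a peracid. Two bonds form, S8-O6 and H6-O3, and two break, O6-H6 and O6-O4. In the drawn acid, O4-C5 rises to a double bond and C5-O3 drops to a single bond. On the other side, S8 carries O6 as a doubly bonded oxygen, and its methyl group and three-membered ring remain in place.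

The forecaster judged S8 to be a soft and quite nucleophilic centre, and it reasoned that the attack on O6 should come readily. The forecaster argued that a strong sulfur-oxygen bond replacing a weak peroxide bond would give a large driving force, so the transition state should lie early. The forecaster expected a barrier set by the nucleophilic attack of sulfur and the onset of peroxide cleavage. The forecaster expected the shift of H6 to O3 to trail behind and to be completed past the saddle point. It pictured a path in two stages, with heavy-atom reorganization and then the proton shift.

Turning to the calculation, unless something else is named, an energy here is an electronic energy at B3LYP-D3(BJ)/def2-SVP in the gas phase, and a barrier is counted from the complex of the two partners. Further, by bond order is meant the Wiberg bond order in the IAO basis, by charge the IAO charge. The atoms to look at are S8 and O6, and in the calculation at 1% of the stretch of the path in which the bonds change the electronic energy at B3LYP-D3(BJ)/def2-SVP in the gas phase is 6.9 kcal/mol above the complex of the two partners, with S8-O6 at 2.54 Å (bond order 0.10), H6-O3 at 1.80 Å (0.08), O6-H6 at 0.99 Å (0.76), O6-O4 at 1.50 Å (0.87).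

Where on this stretch does the transition state lie? The transition state comes at 34% of the stretch of the path in which the bonds change. The blind forecast that the transition state would be early holds: judged by how far the bond changes have come at the transition state, 24% on average (under 40% early, over 60% late), the transition state is early; the per cent of the stretch says where it lies on the way, which is another measure.

How high does the path climb to reach it? The calculation gives a barrier in electronic energy above the complex of the two partners at ωB97M-V/def2-TZVP//B3LYP-D3(BJ)/def2-SVP in the gas phase that comes to 19.9 kcal/mol. Beside it stands a barrier in electronic energy above the complex of the two partners at B3LYP-D3(BJ)/def2-SVP in the gas phase that comes to 11.7 kcal/mol. The blind forecast of 12.0 kcal/mol for the barrier in electronic energy above the complex of the two partners at B3LYP-D3(BJ)/def2-SVP in the gas phase was 0.3 kcal/mol too high, which counts as a hit.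

In what order do S8-O6 and H6-O3 change? The blind forecast that S8-O6 would change before H6-O3 along the path holds: along the path S8-O6 changes before H6-O3. Taken bond by bond, S8-O6 reaches half of its change at 49% of the stretch of the path in which the bonds change, and H6-O3 reaches half of its change at 89% of that stretch. For the peroxide bond, O6-O4 reaches half of its change at 38% of that stretch. At the hydrogen H6, along the path H6-O3 and O6-H6 change together, and along the path H6-O3 lags behind O6-O4. Regarding the shape of the path, the blind forecast that the path would run in two stages does not hold: the path runs in one stage.

For H6 and its two oxygens, O6 and O3, the calculation has it that at 77% of the stretch of the path in which the bonds change the electronic energy at B3LYP-D3(BJ)/def2-SVP in the gas phase is 1.6 kcal/mol above the complex of the two partners, with S8-O6 at 1.76 Å (bond order 0.86), H6-O3 at 1.56 Å (0.23), O6-H6 at 1.07 Å (0.62), O6-O4 at 2.20 Å (0.12). At 77% of that stretch the path is not yet at its end: the energy there lies 43.8 kcal/mol above the minimum at the product end of the path. The calculation finds a reaction energy in electronic energy between the minima at the two ends of the path at B3LYP-D3(BJ)/def2-SVP in the gas phase that comes to -42.2 kcal/mol. The def2-SVP basis is too small for the bonds of oxidised sulfur. For steps of this kind the more reliable ωB97M-V/def2-TZVP puts the reaction energy about 10 kcal/mol lower than B3LYP-D3(BJ)/def2-SVP does, which would make it about -52 kcal/mol for this step.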